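`C/[N:3]=[N+:2](\C)[N-:7]C(=O)C(F)(F)F.C[CH:8]=[CH2:6]>>C[N:3]1[N:2](C)[N:7](C(=O)C(F)(F)F)[CH2:6][C@@H:8]1C`

`COC(=O)C[N-:7]/[N+:2](C)=[N:3]/C.C[CH:8]=[CH2:6]>>COC(=O)C[N:7]1[N:2](C)[N:3](C)[C@H:8](C)[CH2:6]1`

The pair shown is made of two reactions of a single class: from left to right as drawn, a 1,3-dipolar cycloaddition of an azimine to an alkene each time.

The one change between the two drawings sits on N7: the trifluoroacetyl member carries a trifluoroacetyl group there, the (methoxycarbonyl)methyl member a (methoxycarbonyl)methyl group. Each left-hand side holds two separate molecules, an azimine and propene. The azimine is an open chain of three nitrogens, N3, N2 and N7, with a double bond N3-N2, a formal plus charge on N2 and a formal minus charge on N7. Propene brings the double bond C8-C6, with C8 carrying the methyl group and C6 as the terminal carbon. Each right-hand side holds one molecule, a saturated five-membered ring of N3, N2, N7, C6 and C8, with no formal charges. Two new bonds appear on the right: N3-C8 forms and N7-C6 forms. N3-N2 drops to a single bond, and C8-C6 drops to a single bond. The changed group stands directly on N7 on both sides, so it sits on an atom whose bonds change. In the trifluoroacetyl member its carbonyl carbon is the atom attached to N7; in the (methoxycarbonyl)methyl member a methylene carbon is attached to N7, and the ester carbonyl stands one atom out from there.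

Reactants and products keep the structures optimised at B3LYP-D3(BJ)/def2-SVP, where their harmonic frequencies are computed as well; reaction energies are ranked with their signs, the more negative being the lower, and not ranked at 1.0 kcal/mol or less apart; one definition serves both members: right-hand side less left-hand side, taken between the separate, relaxed molecules of the two sides; neither the level nor the medium changes: each number is a reaction energy at B3LYP-D3(BJ)/def2-SVP in the gas phase; free energy is meant at 298.15 K, with each molecule as an ideal gas at 1 atm; two molecules end as one in both reactions: translation and rotation are given up for vibration, a loss of entropy that the free energy counts and the electronic energy does not.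

In electronic energy, -44.8 kcal/mol is computed as the reaction energy of the trifluoroacetyl member, -32.6 kcal/mol as that of the (methoxycarbonyl)methyl member: a difference of 12.2 kcal/mol, and the trifluoroacetyl member lies lower.

The trifluoroacetyl member has a reaction energy of -25.5 kcal/mol in free energy, the (methoxycarbonyl)methyl member one of -15.3 kcal/mol; the difference comes to 10.2 kcal/mol, and the lower value belongs to the trifluoroacetyl member.

Run the (methoxycarbonyl)methyl member's reaction forwards and the trifluoroacetyl member's backwards, on paper: the energy of that exchange is the (methoxycarbonyl)methyl member's reaction energy less the trifluoroacetyl member's.

Between electronic energy and free energy the shifts in reaction energy are +19.3 kcal/mol for the trifluoroacetyl member, +17.3 kcal/mol for the (methoxycarbonyl)methyl member; that takes the difference from +12.2 kcal/mol to +10.2 kcal/mol: a change of 2.0 kcal/mol.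

For 289 pairs from 214 reactions of the class, one reaction energy shifts by 19.2 kcal/mol and a pair's difference by 0.6 kcal/mol (median sizes); in eight pairs out of ten the difference changes by 1.0 kcal/mol at most; 224 pairs can be ranked in electronic energy, and in free energy the ranking is unchanged in 208, reversed in none and lost, as too close, in 16; that count includes this pair.

Given a further pair from this class, no correction is applied: the difference in electronic energy is taken over in free energy, and eight times out of ten that misses by 1.0 kcal/mol or less; the lower member stays the lower in 208 of 224 pairs that can be ranked; one reaction energy alone shifts by 19.2 kcal/mol in the median, at least double the 0.6 kcal/mol of a difference; agreement between the two settings is counted; the accuracy of the harmonic treatment is a separate matter.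

Held against that rule, this pair's difference changes by 2.0 kcal/mol, outside the rule's 1.0 kcal/mol; the trifluoroacetyl member stays the lower member, in electronic energy and in free energy.

How often such an estimate holds was counted on some computed cases of the class; for further cases it may hold less often.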